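`CCOC(=O)[C:2]([CH2:1][CH2:9][CH:8]=[CH2:4])=[CH2:5]`

Which bonds change in the step below, and how high is its barrier? An ethyl ester group sits on C2 in the step `CCOC(=O)[C:2]([CH2:1][CH2:9][CH:8]=[CH2:4])=[CH2:5]>>CCOC(=O)[C:2](=[CH2:1])[CH2:5][CH2:4][CH:8]=[CH2:9]`, and C2 also bears the double bond to the terminal methylene carbon C5.

The step drawn here, read from left to right, is a Cope rearrangement.

The molecules on the two sides of this step are the same, though atoms have changed places: the step is degenerate.

The reactant is an open-chain diene whose two double bonds are C2-C5 and C4-C8. C1 and C9 are the two methylene carbons of the chain between them: C1 is bonded to C2, and C9 is bonded to C8. C8 carries one hydrogen, and C4 is a terminal methylene carbon. At the saddle point the reacting atoms C5, C2, C1, C9, C8 and C4 form a ring of six atoms, a boat. C4-C5 forms between the two terminal carbons, and C9-C1 breaks. C2-C5 drops to a single bond, and C4-C8 drops to a single bond. In the product, C1-C2 rises to a double bond at the carbon bearing the ester group, with C1 now a terminal methylene carbon. C8-C9 rises to a double bond, with C9 now a terminal methylene carbon, and C4 and C5 are the chain methylene carbons between C8 and C2.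

The two barriers told here count from the reactant at its lowest located minimum; in this class one molecule passes through the saddle point; all at B3LYP-D3(BJ)/def2-SVP in the gas phase, the geometries and harmonic frequencies too.

The zero-point energy is the vibrational energy left at absolute zero; the saddle point's share less the starting point's is added to the electronic barrier.

-1.3 kcal/mol: that is the correction of this step, whose barrier is 38.5 kcal/mol in electronic energy and 37.2 kcal/mol with zero-point energy.

Over 506 counted steps of the class: a median correction of -1.1 kcal/mol, -1.5 kcal/mol to -0.5 kcal/mol for four in five; this step's correction lies inside that range.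

Taking 1.1 kcal/mol off the electronic barrier of each of these steps gave the one with zero-point energy to within 0.6 kcal/mol in at least four cases in five: the margin to keep.

On this step the rule predicts 37.4 kcal/mol, the calculation finds 37.2 kcal/mol, 0.2 kcal/mol away, inside the margin.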